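The forecaster thought of a concerted cycloreversion the moment it saw the structures.

Reading the drawing for myself: the ring of `N#Cc1ccc([C:7]2=[CH:4][CH2:9][C:1](=O)[O:2][CH2:5]2)cc1` has six atoms, in the order C7, C4, C9, C1, O2, C5. C7 and C4 share the ring double bond. C7 also carries the aryl ring with its cyano group. C9 and C5 are the two methylene carbons, and C1 is the carbonyl carbon bonded to O2. The products are the diene `[CH2:9]=[CH:4][C:7](=[CH2:5])c1ccc(C#N)cc1` and carbon dioxide `O=[C:1]=[O:2]`. To get there, C9-C1 and C5-O2 break. C9-C4 rises to a double bond, C7-C5 rises to a double bond, and O2-C1 rises to a double bond. C4-C7 drops to a single bond.

The forecaster reasoned that breaking two strong bonds in one step would cost a great deal. It concluded that the barrier should be high. The forecaster argued that the new diene and carbon dioxide would lie close in energy to the lactone. That should place the transition state roughly midway along the path, rather than clearly early or late.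

Next came the lengths of the two breaking bonds. The forecaster mistakenly thought that the aryl group on C7 would spread out the positive character expected at C5 as C5-O2 stretches (C7 is the middle carbon of the allyl unit, so such a charge spreads to C4 and not into the aryl ring). The departing fragment should carry the negative charge, much like a carboxylate. The forecaster inferred a polar bias from this, with C5-O2 the more advanced of the two bonds. It expected both bonds to be stretched well beyond their normal lengths at the transition state. C5-O2 should be the longer one, and C9-C1 should be slightly shorter.

On to the calculation. What follows is electronic energy at ωB97M-V/def2-TZVP on geometries from B3LYP-D3(BJ)/def2-SVP in the gas phase wherever nothing else is named, with each barrier counted from the minimum at the reactant end of the path. The path from the lactone to the diene and carbon dioxide passes over a 46.3 kcal/mol barrier in electronic energy above the minimum at the reactant end of the path at ωB97M-V/def2-TZVP//B3LYP-D3(BJ)/def2-SVP in the gas phase. The blind forecast of 44.0 kcal/mol for the barrier in electronic energy above the minimum at the reactant end of the path at ωB97M-V/def2-TZVP//B3LYP-D3(BJ)/def2-SVP in the gas phase came out 2.3 kcal/mol too low. The overall balance of the step is a -0.5 kcal/mol reaction energy in electronic energy between the minima at the two ends of the path at ωB97M-V/def2-TZVP//B3LYP-D3(BJ)/def2-SVP in the gas phase.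

Now the geometry of the saddle point, taking the carbon-carbon bond that breaks. The path starts with C9-C1 measuring 1.52 Å at the reactant end of the path and arrives at C9-C1 measuring 1.80 Å at the transition state. The forecast of 2.12 Å for C9-C1 came out 0.32 Å too long. The carbon-oxygen bond is the other one to follow. Its path starts with C5-O2 measuring 1.42 Å at the reactant end of the path and arrives at C5-O2 measuring 2.14 Å at the transition state. The forecast of 2.20 Å for C5-O2 came out 0.06 Å too long, which counts as a hit.

How far have the bonds come? The charges are IAO charges and the bond orders are of Wiberg's kind, in the IAO basis, at B3LYP-D3(BJ)/def2-SVP. For the breaking pair, the saddle point has a C9-C1 bond order of 0.58 at the transition state and a C5-O2 bond order of 0.31. Put as progress, C9-C1 stands at 40% of its change in bond order, and C5-O2 stands at 68% of its change in bond order. Inside the opening ring, the same structure carries a C9-C4 bond order of 1.34 and a C7-C5 bond order of 1.44. The carbon dioxide unit has an O2-C1 bond order of 1.52, and the ring's old double bond stands at a C4-C7 bond order of 1.36. The two breaking bonds have made 54% of their change in bond order on average. The blind forecast that the transition state would be central holds: the transition state is central.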